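A: Here is the step as drawn: `O=C1NC(=O)[C@@]2(C[C@H]([OH:6])[C@@H]([C@@H](O)CO)O2)N1.Cn1cc[n+:7]([C:5](C)=O)c1.CC(C)C(=O)[O-:8]>>C[C:5](=O)[O:6][C@H]1C[C@]2(NC(=O)NC2=O)O[C@@H]1[C@@H](O)CO.CC(C)C(=O)[OH:8].Cn1cc[n:7]c1`. In kind, the step is an acyl transfer from an acyl imidazolium ion to an alcohol, with a carboxylate taking the proton.

B: What do the three partners bring?

A: The substrate is built from two five-membered rings that share one carbon. One of these rings holds a ring oxygen. That ring also carries the hydroxyl group O6-H6, on the carbon next to its methylene group. The acetyl methylimidazolium has its acetyl carbon C5 bonded to N7 of the cationic ring. The isobutyrate bears its negative charge on O8.

B: And what changes between the two sides?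

A: O6-C5 forms and H6-O8 forms, while C5-N7 breaks and O6-H6 breaks.

B: What did a forecast make of this, with only the drawings to go on?

A: The forecaster had the structures, the bonds that change, the method and what was asked, but no number. The forecaster reasoned that C5 should be highly electrophilic, with a neutral ring as the leaving group. The forecaster judged that the main cost would lie in bringing the carboxylate and the cation into a geometry for O6 to approach C5. It expected part of the ion-pair attraction to be given up there. The forecaster concluded that this cost should govern the barrier.

B: And how should the transition state look?

A: The forecaster pictured C5 pyramidalising, with O6 close to it but short of a single-bond distance. The forecaster reasoned that an alcohol oxygen would become a good nucleophile only once it had largely lost its proton. The carboxylate was thought to be a strong base. It expected proton transfer to run alongside or ahead of bond formation at carbon. It expected H6 to sit closer to O8 than to O6.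

B: Then to the calculation. How high does the barrier lie?

A: Both geometries and energies were computed with a neural network potential, OrbMol v2. The potential stands in for ωB97M-V with def2-TZVPD. Electronic energies were corrected by a small network taught on similar steps at the potential's target DFT level. The measure is gas-phase electronic energy, from the minimum at the start of the path; at the reactant end the molecules lie together as one complex. The computation finds a 9.9 kcal/mol barrier. The blind guess of 12.0 kcal/mol for the barrier came out 2.1 kcal/mol too high. Just one starting arrangement and conformer of the partners was followed.

B: And the energy of the whole step?

A: The step comes with a reaction energy of -14.5 kcal/mol, between the minima at either end, with the products together as one complex.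

B: Now the bonds that break?

A: The Wiberg bond orders were computed with GFN2-xTB. The bond to the leaving ring shows C5-N7 at 1.45 Å at the reactant end, against C5-N7 at 1.50 Å at the saddle point. Beside that stands a C5-N7 bond order of 0.85. The hydroxyl bond shows O6-H6 at 0.99 Å in the path's first minimum, against O6-H6 at 1.27 Å at the transition state. With it goes an O6-H6 bond order of 0.32.

B: And the new carbon-oxygen bond?

A: Its reference is O6-C5 at 1.36 Å in the path's last minimum. Opposite that stand an O6-C5 bond order of 0.25 at the saddle and O6-C5 at 2.05 Å at the saddle point. The guess of 1.75 Å for O6-C5 lay 0.30 Å too short.

B: Which leaves the proton on O8.

A: The reference there is H6-O8 at 0.98 Å at the end of the path. Against that come an H6-O8 bond order of 0.50 in the transition structure and H6-O8 at 1.15 Å at the transition state. The guess of 1.12 Å for H6-O8 turned out 0.03 Å too short. The electronic energies hold no zero-point energy, while a hydrogen moves in this step. The path ends with the imidazole off the carbon, and a shallow adduct in between cannot be ruled out at the reference level.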